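`COC(=O)[N:4]=[N+:2]=[N-:5].CC(=O)[C:1](C)=[CH2:8]`

As a synthetic chemist I look at these two reactions and see the same job in both. Each starts from the same azide, `COC(=O)[N:4]=[N+:2]=[N-:5]`, and each closes the same kind of ring. Each alkene partner has a methylene end, C8, and an inner carbon, C1, that carries a methyl group. N4 of the azide bonds to C8 and N5 bonds to C1. Two bonds form, and the product holds a five-membered ring made of N4, N2, N5, C1 and C8. The acetyl case, drawn with its labels, is `COC(=O)[N:4]=[N+:2]=[N-:5].CC(=O)[C:1](C)=[CH2:8]>>COC(=O)[N:4]1[N:2]=[N:5][C@:1](C)(C(C)=O)[CH2:8]1`.

One thing differs: the group on C1. In the partner drawn above, that group is acetyl. In the other partner, `[CH2:8]=[C:1](C)NC(C)=O`, it is acetamido, joined to C1 through its nitrogen. C1 gains a bond in this step: the change stands directly on a reacting atom.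

What does that swap do to the barrier? Does it reach N5-C1, the new bond that ends on C1? Does it reach N4-C8 at the methylene end? Where does each reaction finish?

Unless the sentence names something else, read every energy as electronic energy at ωB97M-V/def2-TZVP on geometries from B3LYP-D3(BJ)/def2-SVP in the gas phase and every barrier as measured from the complex of the two partners. For the barrier itself, from the acetyl member to the acetamido member the barrier in electronic energy above the complex of the two partners at ωB97M-V/def2-TZVP//B3LYP-D3(BJ)/def2-SVP in the gas phase goes up by 4.9 kcal/mol, from 25.8 kcal/mol to 30.7 kcal/mol.

Now for the transition state of each member, where the reacting atoms form a ring of five atoms. Bond orders are Wiberg bond orders in the IAO basis, at B3LYP-D3(BJ)/def2-SVP.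

The group sits on C1. The bond to look at next is N5-C1. N5-C1 at the transition state of the acetyl member, 2.28 Å, is longer than that bond at the transition state of the acetamido member, 2.22 Å. Beside the other new bond, N5-C1 at the transition state of the acetyl member, 2.28 Å, is longer than N4-C8, 2.09 Å, and N5-C1 at the transition state of the acetamido member, 2.22 Å, is longer than N4-C8, 2.09 Å.

How far has each new bond come, and how does N4-C8 look at the methylene end? Set side by side, the two members are about the same in the N4-C8 distance, the share of its change in bond order that N4-C8 has made and the share of its change in bond order that N5-C1 has made, all at the transition state. Taking the two new bonds within one member, N4-C8 and N5-C1 are about equally far along at the transition state of the acetamido member.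

Where on the path does this saddle point lie? The transition state is early in both members.

Where does each reaction finish? With the ring closed, the reaction energy in electronic energy between the minima at the two ends of the path at ωB97M-V/def2-TZVP//B3LYP-D3(BJ)/def2-SVP in the gas phase for the acetyl member, -22.5 kcal/mol, and that for the acetamido member, -21.7 kcal/mol, are about the same.

One more reading of the barriers remains. The calculation also gives the acetyl member a 21.5 kcal/mol barrier in electronic energy above the complex of the two partners at B3LYP-D3(BJ)/def2-SVP in the gas phase for the acetyl member. For the acetamido member it comes to a 26.6 kcal/mol barrier in electronic energy above the complex of the two partners at B3LYP-D3(BJ)/def2-SVP in the gas phase for the acetamido member.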